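Which bonds have to be made and which broken in `C[C:6](C)=[C:3]=O.CCC[CH:8]=[O:2]>>CCC[C@@H:8]1[C:6](C)(C)[C:3](=O)[O:2]1`?

As drawn, from left to right, this step is a [2+2] cycloaddition of a ketene with a carbonyl compound to a beta-lactone.

Two bonds form, C6-C8 and C3-O2. C6-C3 drops to a single bond, and C8-O2 drops to a single bond.

What are the two molecules on the left? The ketene `C[C:6](C)=[C:3]=O` is dimethylketene: C6 carries two methyl groups and a double bond to C3, and C3 has a second double bond, to its oxygen. The carbonyl compound `CCC[CH:8]=[O:2]` is butanal: C8 is the aldehyde carbon, with a hydrogen, a propyl chain and a double bond to O2.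

What stands on the right? One molecule, the beta-lactone `CCC[C@H]1OC(=O)C1(C)C`, which holds a four-membered ring of three carbons and one oxygen.

What sits at the ring atoms? C3 is bonded to O2 and C6, and its second oxygen stands outside the ring as a carbonyl group. C6 has four carbon neighbours: C3, C8 and the two methyl carbons. C8 has four different neighbours, namely a hydrogen, the propyl chain, C6 and O2, and it is drawn with one defined configuration.

Only the level of the energy changes: the geometries are those of B3LYP-D3(BJ)/def2-SVP; a reaction energy is the difference between the separate, relaxed molecules of the two sides; all energies are electronic energies in the gas phase. From M06-2X/def2-TZVP to ωB97M-V/def2-TZVP this step's reaction energy goes from -34.0 kcal/mol to -36.2 kcal/mol, a shift of -2.2 kcal/mol. Within the class, over 383 counted steps, the shift has a median of -1.7 kcal/mol, eight of ten from -2.2 kcal/mol to -1.2 kcal/mol; this step, one of those counted, lies at the lower end of that span. As to a further step of the class, the estimate of the reaction energy at ωB97M-V/def2-TZVP is the value at M06-2X/def2-TZVP less 1.7 kcal/mol, give or take 0.5 kcal/mol, that span's farthest reach from its median; that margin is on the change of level alone. Worked on this step, -34.0 kcal/mol less 1.7 kcal/mol makes -35.7 kcal/mol; the calculation at ωB97M-V/def2-TZVP has -36.2 kcal/mol; 0.5 kcal/mol apart, inside the margin.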